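The forecaster thought first of a shift of the carboxamide group along a three-carbon allyl unit, done in one unimolecular event. That much can be checked against the drawn structures. The starting amide is `C/[CH:6]=[CH:3]\[CH2:4][C:8](N)=O` and the product is `[CH2:4]=[CH:3][C@H:6](C)[C:8](N)=O`. In the reactant the amide carbon C8 hangs on the methylene carbon C4. In the product it hangs on C6, the carbon that also carries the methyl group. So C4-C8 breaks and C8-C6 forms. The double bond drawn between C6 and C3 ends up drawn between C3 and C4. The reacting atoms C4, C3, C6 and C8 make a ring of four atoms at the saddle point.

Now the reasoning toward the guesses, kept short for my own later use. The forecaster argued that a thermal carbon shift of this kind would be electronically disfavoured in the geometrically easy mode. It reasoned that a trigonal carbonyl carbon could not comfortably migrate with inversion to escape that problem. The forecaster pictured a saddle point with C8 weakly bonded to both allyl ends at once. It thought the amide group and the methyl group would help somewhat, but that neither could rescue the step. The barrier was therefore expected to lie above typical pericyclic values.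

On geometry, the forecaster reasoned that the bond given up and the bond gained would be ordinary single bonds of nearly the same nature. It judged the two allyl ends to be electronically alike, differing only by the methyl group on C6. Both partial bonds should then be stretched to a like degree, and the new one was expected to be a touch longer at the methyl-bearing end. With the thermodynamics thought to be close to neutral, the forecaster concluded that the saddle point would sit near the midpoint of the migration.

On to the calculation, geometry first. The bond to be given up starts from a C4-C8 distance of 1.53 Å at the reactant end of the path. In the optimised saddle point I find a C4-C8 distance of 2.20 Å at the transition state. The forecast of 2.20 Å for C4-C8 is exactly the calculated value and counts as a hit. The new contact shows a C8-C6 distance of 2.22 Å, on its way to a C8-C6 distance of 1.53 Å at the product end of the path. For this length, the blind forecast of 2.26 Å for C8-C6 at the transition state is 0.04 Å longer than the calculated value and counts as a hit.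

Next question: how far has each bond come? A note on definitions: bond orders are Wiberg bond orders in the IAO basis and charges are IAO charges, at B3LYP-D3(BJ)/def2-SVP. The two contacts of C8 appear as C4-C8 with a bond order of 0.26 at the transition state and C8-C6 with a bond order of 0.25. Within the allyl unit there are C4-C3 with a bond order of 1.22 and C3-C6 with a bond order of 1.20. In terms of progress, C4-C8 has covered 73% of the way to its product bond order, while C8-C6 has covered 25% of the way to its product bond order. Also, on average the two forming and breaking bonds stand at 49% of their change in bond order. As to where the saddle point lies along the path, the blind forecast that the transition state would be central holds: this is a central transition state.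

Last, the energies. Convention to remember: barriers are counted from the minimum at the reactant end of the path; unless something else is named they are given in electronic energy, in the gas phase, at ωB97M-V/def2-TZVP//B3LYP-D3(BJ)/def2-SVP. The two ends of the path are separated by a reaction energy of 0.8 kcal/mol in electronic energy between the minima at the two ends of the path at ωB97M-V/def2-TZVP//B3LYP-D3(BJ)/def2-SVP in the gas phase. The climb to the four-atom ring comes out as a barrier of 82.4 kcal/mol in electronic energy above the minimum at the reactant end of the path at ωB97M-V/def2-TZVP//B3LYP-D3(BJ)/def2-SVP in the gas phase. Set against that number, the blind forecast of 62.0 kcal/mol for the barrier in electronic energy above the minimum at the reactant end of the path at ωB97M-V/def2-TZVP//B3LYP-D3(BJ)/def2-SVP in the gas phase lies 20.4 kcal/mol under the calculated value.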